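`CC[N:1]=[N+:3]=[N-:4].C[C:5](C1CC1)=[CH2:9]>>CC[N:1]1[N:3]=[N:4][CH2:9][C@:5]1(C)C1CC1`

`CC[N:1]=[N+:3]=[N-:4].C[C:5](C=O)=[CH2:9]>>CC[N:1]1[N:3]=[N:4][CH2:9][C@@:5]1(C)C=O`

The two reactions drawn here belong to one class: read from left to right, each is a 1,3-dipolar cycloaddition of an azide to an alkene.

Single change between the two structures: the group on C5 is a cyclopropyl ring in the cyclopropyl member and a formyl group in the formyl member. Everything else is shared. The azide is ethyl azide, a chain of three nitrogens, N1, N3 and N4, with the ethyl group on N1. The alkene has its double bond between C5 and C9: C9 is a bare methylene end, and C5 carries a methyl group plus the varied group. The cyclopropyl group hangs on C5 through one of its three ring carbons, the formyl group through its carbonyl carbon. Bond changes, the same in both members: two bonds form, N1-C5 and N4-C9, and nothing is drawn as breaking. C5-C9 drops to a single bond, and N1-N3 drops to a single bond. The varied group sits directly on a reacting atom: C5 takes on the new bond N1-C5. Products: each is a five-membered ring running N1, N3, N4, C9, C5, with a double bond between N3 and N4. C5 is now a ring carbon holding N1, C9, the methyl group and the varied group.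

The barriers are given in electronic energy, in the gas phase; both members' barriers are counted from the separated molecules; at 1.0 kcal/mol or less a gap counts as too close to call; the energies at both levels rest on the geometries optimised at B3LYP-D3(BJ)/def2-SVP.

The barriers at B3LYP/def2-SVP are 21.6 kcal/mol for the cyclopropyl member and 19.2 kcal/mol for the formyl member; the formyl member's is the lower by 2.4 kcal/mol.

At B3LYP-D3(BJ)/def2-SVP one finds a barrier of 13.7 kcal/mol for the cyclopropyl member and of 11.3 kcal/mol for the formyl member; the formyl member's is the lower by 2.4 kcal/mol.

The cyclopropyl member's barrier moves by -7.9 kcal/mol from B3LYP/def2-SVP to B3LYP-D3(BJ)/def2-SVP, the formyl member's by -7.9 kcal/mol: taken as the formyl member's barrier less the cyclopropyl member's, the gap is -2.4 kcal/mol before the change and after, the same to the tenth.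

For the 648 pairs counted in this class, which 640 reactions make up, barriers move by 7.5 kcal/mol in the median, gaps by 0.6 kcal/mol, each taken without its sign; in eight of ten pairs the gap moves by 1.2 kcal/mol at most; 355 of the pairs have a gap that is called at B3LYP/def2-SVP: at B3LYP-D3(BJ)/def2-SVP the order is kept in 294 of these, turned round in 1 and too close to call in 60; this pair is one of those counted.

As for a further pair of this class, the estimate of the gap at B3LYP-D3(BJ)/def2-SVP is the gap at B3LYP/def2-SVP, to within 1.2 kcal/mol in eight cases of ten; a single barrier is another matter: its median move, 7.5 kcal/mol, is at least twice the gap's, 0.6 kcal/mol; what is counted is what the change of level does to a pair's gap, not the error of either level.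

With 0.0 kcal/mol, the move of this pair's gap lies within the allowance of 1.2 kcal/mol; and the order stands: the lower barrier is the formyl member's at B3LYP/def2-SVP and at B3LYP-D3(BJ)/def2-SVP.

How often such an estimate holds was counted on some computed cases of the class; for further cases it may hold less often.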